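A: The forecaster could see the structures, the bonds that change, the level, the medium and the question asked, and none of the calculation's numbers. The step as drawn: `CN(C)C(=O)[C@@]1(C)C[C@H:6]2[CH:9]=[N:8][C@@H:1]1[N:2]=[N:4]2>>CN(C)C(=O)[C@@]1(C)C[CH:6]=[CH:9][N:8]=[CH:1]1.[N:4]#[N:2]`.

B: What kind of step is that?

A: As drawn, from left to right, this step is a retro-Diels-Alder loss of dinitrogen from the bicyclic adduct of an azine and an alkene.

B: Read the structure for me. What links what?

A: C1 and C6 are the two bridgeheads, and three bridges span them. One is the azo unit of N2 and N4, one is the imine unit of N8 and C9, and one is a saturated two-carbon bridge. The carbon of that saturated bridge next to C1 carries a methyl group and the dimethylamide group.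

B: And what has to change?

A: C6-N4 and N2-C1 break, and N2 and N4 leave as dinitrogen. N4-N2 rises to a triple bond, C6-C9 rises to a double bond, C1-N8 rises to a double bond, and N8-C9 drops to a single bond. What stays behind is a six-membered ring holding one nitrogen.

B: What did the forecaster make of that?

A: The forecaster reasoned that the triple-bonded leaving molecule would be exceptionally stable. The forecaster expected the freed ring to gain conjugation between the new imine and the carbon-carbon double bond. Those two points should make this an easy fragmentation.

B: And the position of the transition state?

A: The forecaster judged the step to be strongly exergonic and entropy-gaining. The transition state should therefore come well before the midpoint. Both breaking bonds were expected to be stretched only modestly beyond their resting length.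

B: Did it separate the two bonds?

A: The forecaster reasoned that N2-C1 would end up a little longer than C6-N4 because C1 carried the imine nitrogen N8 and would gain more from incipient conjugation. The forecaster guessed one value for the barrier and one length for each breaking bond.

B: Then the calculation. What are the energies?

A: Energies are given in free energy (harmonic, 1 atm) at ωB97M-V/def2-TZVP//B3LYP-D3(BJ)/def2-SVP in the gas phase, unless something else is named, and a barrier is counted from the minimum at the reactant end of the path. The step as a whole comes to a reaction energy of -45.5 kcal/mol in free energy (harmonic, 1 atm) between the minima at the two ends of the path at ωB97M-V/def2-TZVP//B3LYP-D3(BJ)/def2-SVP in the gas phase. For the climb, the calculation gives a 9.1 kcal/mol barrier in free energy (harmonic, 1 atm) above the minimum at the reactant end of the path at ωB97M-V/def2-TZVP//B3LYP-D3(BJ)/def2-SVP in the gas phase. The blind forecast of 29.0 kcal/mol for the barrier in free energy (harmonic, 1 atm) above the minimum at the reactant end of the path at ωB97M-V/def2-TZVP//B3LYP-D3(BJ)/def2-SVP in the gas phase was 19.9 kcal/mol too high.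

B: Now the geometry. Where do the two breaking bonds start?

A: The bicyclic reactant has a C6-N4 distance of 1.51 Å at the reactant end of the path and an N2-C1 distance of 1.51 Å.

B: And at the saddle point?

A: The optimised structure has a C6-N4 distance of 1.86 Å at the transition state. The forecast of 2.02 Å for C6-N4 was 0.16 Å too long. Its partner bond comes out with an N2-C1 distance of 1.80 Å. The forecast of 2.10 Å for N2-C1 was 0.30 Å too long. The guess that N2-C1 would be the longer of the two bonds did not hold.

B: What does the motion across the saddle point look like?

A: The structure carries a single imaginary frequency of 508i cm-1, and of the stretching of the two breaking bonds in the imaginary mode, C6-N4 makes up 57%.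

B: What do the bond orders add?

A: Bond orders are Wiberg bond orders in the IAO basis and charges are IAO charges, at B3LYP-D3(BJ)/def2-SVP. The two breaking bonds show a C6-N4 bond order of 0.56 at the transition state and an N2-C1 bond order of 0.59. The departing nitrogens have an N4-N2 bond order of 2.34. In the ring, the calculation has a C6-C9 bond order of 1.25, a C1-N8 bond order of 1.27 and an N8-C9 bond order of 1.58.

B: How far along is the step at that point?

A: C6-N4 stands at 41% of its change in bond order, and N2-C1 stands at 37% of its change in bond order. C6-N4 and N2-C1 are about equally far along at the transition state, with a synchronicity of 0.96 at the transition state. The path has a single stage. On average the two breaking bonds stand at 39% of their change in bond order at the transition state. The blind forecast that the transition state would be early holds: this is an early transition state.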